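Read from the structures in `COC(OC)[c:7]1[n:4][n:5][cH:8][n:11][n:6]1.[CH:2]#[CH:10]>>COC(OC)[C@@:7]12[N:4]=[N:5][C@@H:8]([N:11]=[N:6]1)[CH:10]=[CH:2]2`, the two carbons of the six-membered azine ring carry different substituents: C7 bears a dimethoxymethyl group and C8 bears a hydrogen. The ring runs C7, N4, N5, C8, N11, N6, with four nitrogens and two carbons, and C7 and C8 stand opposite each other. N4 and N6 flank C7, while N5 and N11 flank C8. The second molecule is ethyne, `[CH:2]#[CH:10]`, with one hydrogen on each of C2 and C10.

The step drawn here, read from left to right, is a Diels-Alder reaction of an azine with an alkyne.

Two bonds form, C7-C2 and C8-C10, and each joins an alkyne carbon to a ring carbon of the azine. C2-C10 drops from a triple to a double bond. C7-N4, C7-N6, N5-C8 and N11-C8 drop to single bonds, and N4-N5 and N6-N11 rise to double bonds. The product, `COC(OC)[C@:7]12[CH:2]=[CH:10][C@H:8]([N:11]=[N:6]1)[N:5]=[N:4]2`, is bicyclic, with C7 and C8 as bridgeheads joined by three two-atom bridges. C7 now bears the dimethoxymethyl group, N4, N6 and C2; C8 now bears its hydrogen, N5, N11 and C10.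

Measured from the separated molecules, the two barriers share one level, B3LYP-D3(BJ)/def2-SVP in the gas phase, which also gave geometries and harmonic frequencies; in this class two molecules meet at the saddle point. A barrier with zero-point energy is the electronic barrier plus the change in the energy that vibrations retain at absolute zero. This step's barrier: 10.6 kcal/mol in electronic energy, 12.0 kcal/mol with zero-point energy; the correction is +1.4 kcal/mol. The corrections of 182 counted steps of the class have a median of +1.1 kcal/mol; four fifths lie from +0.8 kcal/mol to +1.5 kcal/mol; the step told here lies inside that range. To estimate a further step of this class, add 1.1 kcal/mol to its electronic barrier and expect to be within 0.4 kcal/mol, as for at least four in five counted steps. Checked on this step itself: 11.7 kcal/mol from the rule, 12.0 kcal/mol from the calculation, a distance of 0.3 kcal/mol, inside the margin.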